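Question: take the step `Br[C:6]#[N+:1][O-:3].C[C:7](C)=[N:9]C(F)(F)F>>C[C:7]1(C)[O:3][N:1]=[C:6](Br)[N:9]1C(F)(F)F` from its drawn structures to its barrier and its end point, and say what happens at the saddle point.

How far have the two new bonds come when this step reaches its saddle point, and what does reaching it cost?

As drawn, from left to right, this step is a 1,3-dipolar cycloaddition of a nitrile oxide to an imine. Partner A is `[O-:3][N+:1]#[C:6]Br`, which bears N1, O3 and C6, and partner B is `C[C:7](C)=[N:9]C(F)(F)F`, which bears C7 and N9. Start with what the drawing shows. In partner A, C6 bears the bromine and is triply bonded to N1, and N1 carries O3; the formal charges are positive on N1 and negative on O3. The two ends of this chain are C6 and O3, with N1 between them. In partner B, C7 bears two methyl groups and is doubly bonded to N9, and N9 bears the trifluoromethyl group. Two bonds form, C6-N9 and O3-C7, and they close a five-membered ring. In the product, N9-C7 has dropped to a single bond, and C6-N1 is drawn as a double bond. The bromine, the methyl groups and the trifluoromethyl group all stand on atoms of the new ring.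

Three things are open. What are the distances between the reacting ends at the saddle point? Which partner gives electrons? Which partner pays for the change of shape?

In the optimised saddle point, where the reacting atoms form a ring of five, the calculation has C6-N9 at 2.10 Å and O3-C7 at 2.27 Å at the transition state. The path ends with C6-N9 at 1.40 Å at the product end of the path and O3-C7 at 1.45 Å.

How far has each bond come? Here the charges are IAO charges and the bond orders are of Wiberg's kind, in the IAO basis, at B3LYP-D3(BJ)/def2-SVP. The forming bonds carry a bond order of 0.29 for C6-N9 at the transition state and a bond order of 0.21 for O3-C7. The two drawn multiple bonds stand with a bond order of 2.07 for C6-N1 and a bond order of 1.56 for N9-C7. As for progress, C6-N9 stands at 27% of its change in bond order, and O3-C7 stands at 22% of its change in bond order. On this measure the two forming bonds have made 25% of their change in bond order on average, and the saddle point is early. Along the path the bonds change in one stage, with a synchronicity of 0.90 at the transition state.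

Now the flow of electrons: partner B has given up 0.05 e of charge at the transition state, and partner A has taken up 0.05 e of charge at the transition state.

How high is the climb? From here on, energies are given in electronic energy at ωB97M-V/def2-TZVP//B3LYP-D3(BJ)/def2-SVP in the gas phase, unless something else is named, and a barrier is counted from the separated molecules. The calculation gives a barrier in electronic energy above the separated molecules at ωB97M-V/def2-TZVP//B3LYP-D3(BJ)/def2-SVP in the gas phase that comes to 9.3 kcal/mol.

What does bending each partner into shape cost? In the computed split, the electronic distortion energy of partner A at B3LYP-D3(BJ)/def2-SVP in the gas phase, 18.7 kcal/mol, is larger than that of partner B, 3.3 kcal/mol. The 18.7 kcal/mol of electronic energy to distort partner A, the 3.3 kcal/mol of electronic energy to distort partner B and the electronic interaction energy of -17.0 kcal/mol between them add up to the barrier of 5.0 kcal/mol in electronic energy above the separated molecules at B3LYP-D3(BJ)/def2-SVP in the gas phase.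

Where does the step end? It ends in the ring, with a reaction energy of -48.1 kcal/mol in electronic energy between the separate, relaxed molecules of the two sides at ωB97M-V/def2-TZVP//B3LYP-D3(BJ)/def2-SVP in the gas phase.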